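`Brc1ccc([C:7]#[CH:9])cc1.C1CO[BH:1]O1`

Three bonds are on our board: C9-B1 forms, C7-H1 forms, and B1-H1 breaks, all in the same step, `Brc1ccc([C:7]#[CH:9])cc1.C1CO[BH:1]O1>>Brc1ccc(/[CH:7]=[CH:9]/[B:1]2OCCO2)cc1`. Let us take it slowly and read the partners one at a time. On the left we have `[CH:9]#[C:7]c1ccc(Br)cc1`, whose carbons C7 and C9 are joined by the triple bond. C7 is bonded to the benzene ring, which bears the bromine, and C9 carries its own hydrogen. Beside it stands `[BH:1]1OCCO1`, a five-membered ring of one boron, two oxygens and two carbons. H1 is the hydrogen on B1, and both ring oxygens are bonded to B1. On the right we have `Brc1ccc(/[CH:7]=[CH:9]/[B:1]2OCCO2)cc1`, with C7 and C9 joined by a double bond. The drawing puts B1 on C9, the carbon with the hydrogen, and the former H1 on C7, the carbon with the benzene ring. Counting what is drawn, C7 starts with no hydrogen and has the former H1 on the right, while C9 has its own hydrogen on both sides. So H1 changes its partner, from B1 to C7, and B1 takes C9 as a new neighbour. The atoms to watch are C7, C9, B1 and H1.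

The step drawn here, read from left to right, is a hydroboration of an alkyne by a free monomeric borane, boron and hydrogen adding to one side over four centres.

Two conventions go on the board now. Energies are given in electronic energy at B3LYP-D3(BJ)/def2-SVP in the gas phase and a barrier is counted from the complex of the two partners, unless something else is named. The bond orders are of Wiberg's kind, in the IAO basis. The path has a single stage.

Now we walk the path from the reactant end toward the product end, with B1, C7, C9 and H1 in view. Where on the path does the transition state lie? The transition state is reached at 38% of the stretch of the path in which the bonds change. There we look at C9-B1, C7-H1 and B1-H1. 38% of the way along the stretch of the path in which the bonds change, the electronic energy at B3LYP-D3(BJ)/def2-SVP in the gas phase lies 40.6 kcal/mol above the complex of the two partners; C9-B1 measures 1.76 Å (bond order 0.53), C7-H1 measures 1.70 Å (0.16), B1-H1 measures 1.27 Å (0.66). How far have these three bonds come in bond order at that point? At the transition state the three forming and breaking bonds stand, on average, at 33% of their change in bond order; under 40% counts as early and over 60% as late, so it is early; the per cent of the stretch measures something else, the place on the way. How high is the climb to this point? The calculation gives a barrier of 40.6 kcal/mol at B3LYP-D3(BJ)/def2-SVP in the gas phase, in electronic energy, above the complex of the two partners. Beside it stands a barrier of 41.0 kcal/mol at ωB97M-V/def2-TZVP//B3LYP-D3(BJ)/def2-SVP in the gas phase, in electronic energy, above the complex of the two partners.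

Next we stay with H1 and its two neighbours, C7 and B1, and keep C9-B1 in view. 98% of the way along the stretch of the path in which the bonds change, the electronic energy at B3LYP-D3(BJ)/def2-SVP in the gas phase lies 11.6 kcal/mol below the complex of the two partners; C9-B1 measures 1.53 Å (bond order 0.96), C7-H1 measures 1.10 Å (0.89), B1-H1 measures 1.97 Å (0.04). From the point at 98% of that stretch the energy has 35.0 kcal/mol yet to fall to the minimum at the product end of the path. For the whole step the calculation has a -46.6 kcal/mol reaction energy at B3LYP-D3(BJ)/def2-SVP in the gas phase, in electronic energy, between the minima at the two ends of the path.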